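What is the barrier of the step `CN(C)C(=O)[C@:1]1(C)[CH2:9][O:8][C:6]1=O>>CN(C)C(=O)[C:1](C)=[CH2:9].O=[C:6]=[O:8]`, and how does its number change with the kind of energy and the level of theory?

The reactant is a four-membered lactone. C1 carries a methyl group and a dimethylamide group, and its ring neighbours are C6, the lactone carbonyl carbon, and the methylene carbon C9. O8 joins C9 to C6. The bonds C1-C6 and C9-O8 break. C1-C9 rises to a double bond, and O8-C6 rises to a double bond as well. As drawn, from left to right, this step is a loss of carbon dioxide from a beta-lactone ([2+2] cycloreversion to an alkene).

The forecaster reasoned that two strong sigma bonds would stretch at once with only modest charge stabilisation. The forecaster expected the amide carbonyl next to C1 to accept developing negative charge through conjugation and so to lower the barrier. The forecaster judged that the reaction should be clearly downhill, with the opening of the ring and the formation of very stable carbon dioxide outweighing the bonds given up.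

Throughout this answer, energies are given in electronic energy at ωB97M-V/def2-TZVP//B3LYP-D3(BJ)/def2-SVP in the gas phase, unless something else is named, and a barrier is counted from the reactant at its lowest located minimum. The calculation arrives at a 44.4 kcal/mol barrier in electronic energy above the reactant at its lowest located minimum at ωB97M-V/def2-TZVP//B3LYP-D3(BJ)/def2-SVP in the gas phase. The blind forecast of 36.0 kcal/mol for the barrier in electronic energy above the reactant at its lowest located minimum at ωB97M-V/def2-TZVP//B3LYP-D3(BJ)/def2-SVP in the gas phase was 8.4 kcal/mol too low.

Now the kinds of energy. The next entry is a 41.6 kcal/mol barrier in electronic energy with zero-point energy above the reactant at its lowest located minimum at ωB97M-V/def2-TZVP//B3LYP-D3(BJ)/def2-SVP in the gas phase. After it comes a 42.0 kcal/mol barrier in enthalpy above the reactant at its lowest located minimum at ωB97M-V/def2-TZVP//B3LYP-D3(BJ)/def2-SVP in the gas phase. The free energy of activation is the free energy of the saddle point minus that of the reactant. For this step the value is a 41.1 kcal/mol barrier in free energy (harmonic, 1 atm) above the reactant at its lowest located minimum at ωB97M-V/def2-TZVP//B3LYP-D3(BJ)/def2-SVP in the gas phase. A second treatment yields a 41.3 kcal/mol barrier in free energy (low modes after Grimme, 1 atm) above the reactant at its lowest located minimum at ωB97M-V/def2-TZVP//B3LYP-D3(BJ)/def2-SVP in the gas phase. The standard state comes last. Its two entries are a 41.1 kcal/mol barrier in free energy (harmonic, 1 M) above the reactant at its lowest located minimum at ωB97M-V/def2-TZVP//B3LYP-D3(BJ)/def2-SVP in the gas phase and a 41.3 kcal/mol barrier in free energy (low modes after Grimme, 1 M) above the reactant at its lowest located minimum at ωB97M-V/def2-TZVP//B3LYP-D3(BJ)/def2-SVP in the gas phase.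

The level of theory is the remaining question. Keeping the structures of the saddle point and of the minima on both sides as B3LYP-D3(BJ)/def2-SVP gave them, the barrier in electronic energy above the reactant at its lowest located minimum in the gas phase is 40.6 kcal/mol at B3LYP-D3(BJ)/def2-SVP, 45.1 kcal/mol at M06-2X/6-311+G(d,p), 47.2 kcal/mol at ωB97X-D/def2-SVP and 44.4 kcal/mol at ωB97M-V/def2-TZVP. Two of these can be set directly beside the level of the geometry. Set against B3LYP-D3(BJ)/def2-SVP, M06-2X/6-311+G(d,p)//B3LYP-D3(BJ)/def2-SVP raises the barrier, counted from the reactant at its lowest located minimum, by 4.5 kcal/mol, both in electronic energy in the gas phase. In the same comparison, set against B3LYP-D3(BJ)/def2-SVP, ωB97X-D/def2-SVP//B3LYP-D3(BJ)/def2-SVP raises the barrier, counted from the reactant at its lowest located minimum, by 6.6 kcal/mol, both in electronic energy in the gas phase.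

The step leads to the alkene `C=C(C)C(=O)N(C)C` and carbon dioxide, `O=C=O`. The path closes with a -14.2 kcal/mol reaction energy in electronic energy between the minima at the two ends of the path at B3LYP-D3(BJ)/def2-SVP in the gas phase. Beside it stands a -12.6 kcal/mol reaction energy in electronic energy between the minima at the two ends of the path at ωB97M-V/def2-TZVP//B3LYP-D3(BJ)/def2-SVP in the gas phase. The final entry is a -9.8 kcal/mol reaction energy in electronic energy between the separate, relaxed molecules of the two sides at ωB97M-V/def2-TZVP//B3LYP-D3(BJ)/def2-SVP in the gas phase. The blind forecast of -19.0 kcal/mol for the reaction energy in electronic energy between the separate, relaxed molecules of the two sides at ωB97M-V/def2-TZVP//B3LYP-D3(BJ)/def2-SVP in the gas phase was 9.2 kcal/mol too low.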